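Start with what stands at the reacting atoms as drawn. One aldehyde is common to all four members, `[O:1]=[CH:3]Cc1c(F)c(F)c(F)c(F)c1F`: its carbonyl carbon C3 bears a hydrogen and a methylene group, and that methylene carries a pentafluorophenyl ring. The other partner is a butadiene, in the nitro member `[CH2:5]=[CH:8]/[CH:2]=[CH:9]/[N+](=O)[O-]`. Its terminal carbon C5 is an unsubstituted methylene end, and the opposite terminal carbon C9 bears a hydrogen and the group that varies. For the nitro member the whole change is drawn as `O=[N+]([O-])/[CH:9]=[CH:2]/[CH:8]=[CH2:5].Fc1c(F)c(F)c(C[CH:3]=[O:1])c(F)c1F>>O=[N+]([O-])[C@@H:9]1[CH:2]=[CH:8][CH2:5][C@@H:3](Cc2c(F)c(F)c(F)c(F)c2F)[O:1]1`.

Two bonds form, C5-C3 and C9-O1, and they close a six-membered ring containing O1. In the same step C3-O1 drops to a single bond, C2-C9 drops to a single bond, C5-C8 drops to a single bond, and C8-C2 rises to a double bond. The reacting atoms form a ring of six atoms at the transition state in each of the four members.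

Only the group on C9 changes from member to member. The chloro member's partner, `[CH2:5]=[CH:8]/[CH:2]=[CH:9]/Cl`, and the bromo member's partner, `[CH2:5]=[CH:8]/[CH:2]=[CH:9]/Br`, place a single halogen atom on C9, and these two form a pair as drawn. The nitro member places a nitrogen there, with a formal positive charge and two oxygens, one of which has a formal negative charge. The trifluoromethyl member's partner, `C=C/C=C/C(F)(F)F`, places a carbon bearing three fluorines. In all four, the varied group stands on the carbon that takes the new bond to O1.

The forecaster reasoned that the pentafluorophenyl ring would leave the carbonyl poor in electrons and that the diene's filled pi orbital would donate into it. It reasoned that the barrier would fall as the diene grew richer in electrons and rise as it grew poorer. The forecaster thought that the halogens would give the most favourable case, since they should withdraw inductively yet donate into the diene. It judged that the bromo member would lie marginally below the chloro member because bromine should be the softer donor and should stand farther from the forming carbon-oxygen bond. The trifluoromethyl member was expected to lie above both halogens because its group should withdraw by induction alone and should be large at C9. The nitro member was expected to have the highest barrier of the four because its group should drain the diene's pi system most.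

Energies can now speak to this sequence. Here the level is ωB97M-V/def2-TZVP//B3LYP-D3(BJ)/def2-SVP in the gas phase, energies are told in electronic energy and a barrier is measured from the separated molecules, save where something else is named. The members are compared by their exo transition states, and the endo ones are left out. The blind forecast that the barriers would rise in the order the bromo member, the chloro member, the trifluoromethyl member and the nitro member holds as far as the calculation tells them apart: in rising order of the barrier in electronic energy above the separated molecules at ωB97M-V/def2-TZVP//B3LYP-D3(BJ)/def2-SVP in the gas phase: the chloro member, 24.3 kcal/mol, and the bromo member, 24.6 kcal/mol, about the same; the trifluoromethyl member, 26.7 kcal/mol, and the nitro member, 27.4 kcal/mol, about the same. These four values span a range of 3.1 kcal/mol between the lowest and the highest value of the barrier in electronic energy above the separated molecules at ωB97M-V/def2-TZVP//B3LYP-D3(BJ)/def2-SVP in the gas phase in the series. Their companion is a range of 2.9 kcal/mol between the lowest and the highest value of the barrier in electronic energy above the separated molecules at B3LYP-D3(BJ)/def2-SVP in the gas phase in the series.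

Now the reaction energies. The chloro member comes with a reaction energy for the chloro member of -34.2 kcal/mol in electronic energy between the separate, relaxed molecules of the two sides at ωB97M-V/def2-TZVP//B3LYP-D3(BJ)/def2-SVP in the gas phase. Beside it stands a reaction energy for the bromo member of -35.1 kcal/mol in electronic energy between the separate, relaxed molecules of the two sides at ωB97M-V/def2-TZVP//B3LYP-D3(BJ)/def2-SVP in the gas phase. The nitro group on C9 gives a reaction energy for the nitro member of -33.4 kcal/mol in electronic energy between the separate, relaxed molecules of the two sides at ωB97M-V/def2-TZVP//B3LYP-D3(BJ)/def2-SVP in the gas phase. For the remaining group the calculation has a reaction energy for the trifluoromethyl member of -30.1 kcal/mol in electronic energy between the separate, relaxed molecules of the two sides at ωB97M-V/def2-TZVP//B3LYP-D3(BJ)/def2-SVP in the gas phase. Does the reaction energy go along with the barrier here?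

Among the four members, in every pair that differs in both, the lower barrier in electronic energy above the separated molecules at ωB97M-V/def2-TZVP//B3LYP-D3(BJ)/def2-SVP in the gas phase goes with the lower reaction energy between the separate, relaxed molecules of the two sides; in one further pair the barrier differs though the reaction energy does not.

The geometry of the transition state comes next, at the substituted end of the ring. In rising order of the length of C9-O1 at the transition state: the nitro member, 1.98 Å, and the trifluoromethyl member, 2.00 Å, about the same; the bromo member, 2.06 Å, and the chloro member, 2.06 Å, about the same. Does that length go along with the barrier?

Among the four members, in every pair that differs in both, the lower barrier in electronic energy above the separated molecules at ωB97M-V/def2-TZVP//B3LYP-D3(BJ)/def2-SVP in the gas phase goes with the longer C9-O1 distance at the transition state.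

The other new bond is C5-C3. The halogen pair has C5-C3 measuring 2.02 Å at the transition state of the chloro member and C5-C3 measuring 2.01 Å at the transition state of the bromo member. The second pair has C5-C3 measuring 2.03 Å at the transition state of the nitro member and C5-C3 measuring 2.06 Å at the transition state of the trifluoromethyl member.

Bond progress needs a scale, and bond orders are Wiberg bond orders in the IAO basis, at B3LYP-D3(BJ)/def2-SVP. On average the two forming bonds stand at 40% of their change in bond order at the transition state of the chloro member, and on average the two forming bonds stand at 40% of their change in bond order at the transition state of the bromo member. On average the two forming bonds stand at 44% of their change in bond order at the transition state of the nitro member, and on average the two forming bonds stand at 42% of their change in bond order at the transition state of the trifluoromethyl member. In position along the path, the transition state is central in all four members. Another quantity is how evenly the two new bonds change at the saddle point: in rising order of the synchronicity at the transition state: the bromo member, 0.77, and the chloro member, 0.77, about the same; the nitro member, 0.88, and the trifluoromethyl member, 0.89, about the same. Within the halogen pair, C5-C3 is further along than C9-O1 at the transition state of the chloro member, and at the transition state of the bromo member, C5-C3 is further along than C9-O1.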